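`COC(=O)C[C:7]#[N+:4][S-:9].c1coc([CH:8]=[CH2:1])n1>>COC(=O)C[C:7]1=[N:4][S:9][CH2:1][C@H:8]1c1ncco1`

`COC(=O)C[C:7]#[N+:4][S-:9].CS[CH:8]=[CH2:1]>>COC(=O)C[C:7]1=[N:4][S:9][CH2:1][C@@H:8]1SC`

Taken from left to right as drawn, the one reaction is a 1,3-dipolar cycloaddition of a nitrile sulfide to an alkene and so is the other.

One group on C8 is all that separates the two drawings. The oxazol-2-yl member carries an oxazol-2-yl ring there, joined through the ring carbon that stands between its oxygen and its nitrogen; the methylthio member carries a methylthio group, joined through its sulfur. On the left-hand side of each reaction stand two molecules. One is the nitrile sulfide, the same in both members, with C7 triply bonded to N4, a formal positive charge on N4, a formal negative charge on S9, and a methylene carrying the methyl ester on C7. The other is the alkene, with a double bond between C8 and the terminal methylene carbon C1. On the right-hand side stands one molecule, built on a five-membered ring of C7, N4, S9, C1 and C8. Two bonds are new there: C7-C8 forms and S9-C1 forms. C8-C1 drops to a single bond. C7-N4 is drawn as a double bond on the right-hand side, and the formal charges are gone. The changed group sits on C8 on both sides, directly on an atom whose bonds change. On the right-hand side C8 is a ring carbon bonded to C7 and C1, and the group is attached to the ring there.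

A difference of 1.0 kcal/mol or less is too close to call; above that, the lower reaction energy is the more negative or less positive one; only the kind of energy changes; level and medium stay B3LYP-D3(BJ)/def2-SVP and the gas phase; the structures of reactants and products were optimised once, at B3LYP-D3(BJ)/def2-SVP, and their harmonic frequencies come from that level too; one definition serves both members: right-hand side less left-hand side, taken between the separate, relaxed molecules of the two sides; the conditions behind a free energy are an ideal gas at 1 atm for each molecule, and 298.15 K; a product that is one molecule has less free motion than the two reactants had, and only the free energy counts that loss of entropy.

The oxazol-2-yl member has a reaction energy of -44.6 kcal/mol in electronic energy, the methylthio member one of -48.6 kcal/mol; the difference comes to 4.0 kcal/mol, and the lower value belongs to the methylthio member.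

Taken in free energy, the reaction energy is -26.2 kcal/mol in the oxazol-2-yl member's case and -30.8 kcal/mol in the methylthio member's: the methylthio member is lower in reaction energy by 4.6 kcal/mol.

Subtracting the oxazol-2-yl member's reaction energy from the methylthio member's gives the energy of a formal exchange: the methylthio member's reaction forwards, the oxazol-2-yl member's backwards.

The step from electronic energy to free energy changes the reaction energy of the oxazol-2-yl member by +18.4 kcal/mol and that of the methylthio member by +17.8 kcal/mol; the difference was -4.0 kcal/mol and becomes -4.6 kcal/mol: a change of 0.6 kcal/mol.

For 1,131 pairs from 621 reactions of the class, a reaction energy shifts by 17.4 kcal/mol in the median, a difference by 0.7 kcal/mol (sizes only); eight in ten differences change by 1.4 kcal/mol at most; 879 pairs can be ranked in electronic energy, and in free energy the ranking is unchanged in 802, reversed in none and lost, as too close, in 77; that count includes this pair.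

Looking ahead to the next pair of this class, no correction is applied: the difference in electronic energy is taken over in free energy, and eight times out of ten that misses by 1.4 kcal/mol or less; the lower member stays the lower in 802 of 879 pairs that can be ranked; for a single reaction energy the median shift is 17.4 kcal/mol, two times the difference's 0.7 kcal/mol or more; agreement between the two settings is counted; the accuracy of the harmonic treatment is a separate matter.

This pair's own difference changes by 0.6 kcal/mol between the two settings, within the rule's 1.4 kcal/mol; and the methylthio member keeps the lower reaction energy from electronic energy to free energy.

How often such an estimate holds was counted on some computed cases of the class; for further cases it may hold less often.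

On the same geometries the more reliable ωB97M-V/def2-TZVP gives electronic reaction energies of -53.1 kcal/mol for the oxazol-2-yl member and -54.7 kcal/mol for the methylthio member.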